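Question: what barrier and reaction energy does this step have at the level of its geometry, and what do other levels give on the same geometries?

Answer: the step as drawn is `CS[C:4](=[S:3])[O:2][CH2:1]/[CH:5]=[CH:8]/Oc1ccccc1>>CS[C:4]([S:3][C@@H:8](Oc1ccccc1)[CH:5]=[CH2:1])=[O:2]`. On the left, C1 is a methylene carbon between O2 and C5, and C5 is doubly bonded to C8. C8 carries the phenoxy group. O2 links C1 to C4, which is doubly bonded to S3 and also carries the methylthio group. On the right, S3 stands on C8 beside the phenoxy group, and C1 is the end of a vinyl group on C8.

The step drawn here, read from left to right, is a [3,3] rearrangement of an O-allylic thiono compound to the S-allylic thiolo compound, drawn as one step.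

As drawn, S3-C8 forms and O2-C1 breaks. C4-O2 rises to a double bond and S3-C4 drops to a single bond, while C1-C5 rises to a double bond and C5-C8 drops to a single bond. At the saddle point the reacting atoms form a ring of six atoms, a boat. The saddle point and the minima on both sides were optimised at B3LYP-D3(BJ)/def2-SVP, and each other level here is a single point on those geometries.

How high is the barrier at the geometry's own level, and what is the reaction energy there? Unless something else is named, barriers are counted from the reactant at its lowest located minimum and given in electronic energy, in the gas phase, at B3LYP-D3(BJ)/def2-SVP. The calculation has a barrier of 21.5 kcal/mol above the reactant at its lowest located minimum, in electronic energy at B3LYP-D3(BJ)/def2-SVP in the gas phase. The two ends of the step are joined by a -7.3 kcal/mol reaction energy between the reactant and the product, each at its lowest located minimum, in electronic energy at B3LYP-D3(BJ)/def2-SVP in the gas phase.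

What does a change of basis set alone give? The next single point keeps the functional of the geometry's level and takes another basis set. It yields a barrier of 19.1 kcal/mol above the reactant at its lowest located minimum, in electronic energy at B3LYP-D3(BJ)/def2-TZVP//B3LYP-D3(BJ)/def2-SVP in the gas phase. Set against B3LYP-D3(BJ)/def2-SVP, B3LYP-D3(BJ)/def2-TZVP//B3LYP-D3(BJ)/def2-SVP lowers the barrier, counted from the reactant at its lowest located minimum, by 2.4 kcal/mol; both barriers are in electronic energy in the gas phase. For the two ends, this single point has a -9.6 kcal/mol reaction energy between the reactant and the product, each at its lowest located minimum, in electronic energy at B3LYP-D3(BJ)/def2-TZVP//B3LYP-D3(BJ)/def2-SVP in the gas phase.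

And a change of functional on that basis set? Here the step shows a barrier of 26.5 kcal/mol above the reactant at its lowest located minimum, in electronic energy at ωB97M-V/def2-TZVP//B3LYP-D3(BJ)/def2-SVP in the gas phase. Set against B3LYP-D3(BJ)/def2-SVP, ωB97M-V/def2-TZVP//B3LYP-D3(BJ)/def2-SVP raises the barrier, counted from the reactant at its lowest located minimum, by 5.0 kcal/mol; both barriers are in electronic energy in the gas phase. The two ends are joined by a -8.9 kcal/mol reaction energy between the reactant and the product, each at its lowest located minimum, in electronic energy at ωB97M-V/def2-TZVP//B3LYP-D3(BJ)/def2-SVP in the gas phase.

Back on the basis set of the geometry's level, a further functional enters. This single point yields a barrier of 28.3 kcal/mol above the reactant at its lowest located minimum, in electronic energy at ωB97X-D/def2-SVP//B3LYP-D3(BJ)/def2-SVP in the gas phase. Set against B3LYP-D3(BJ)/def2-SVP, ωB97X-D/def2-SVP//B3LYP-D3(BJ)/def2-SVP raises the barrier, counted from the reactant at its lowest located minimum, by 6.8 kcal/mol; both barriers are in electronic energy in the gas phase. Its figure for the two ends is a -6.6 kcal/mol reaction energy between the reactant and the product, each at its lowest located minimum, in electronic energy at ωB97X-D/def2-SVP//B3LYP-D3(BJ)/def2-SVP in the gas phase.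

One level remains, with a functional and a basis set of its own. It yields a barrier of 27.0 kcal/mol above the reactant at its lowest located minimum, in electronic energy at M06-2X/6-311+G(d,p)//B3LYP-D3(BJ)/def2-SVP in the gas phase. Its figure for the two ends is a -7.5 kcal/mol reaction energy between the reactant and the product, each at its lowest located minimum, in electronic energy at M06-2X/6-311+G(d,p)//B3LYP-D3(BJ)/def2-SVP in the gas phase. Set against B3LYP-D3(BJ)/def2-SVP, M06-2X/6-311+G(d,p)//B3LYP-D3(BJ)/def2-SVP raises the barrier, counted from the reactant at its lowest located minimum, by 5.5 kcal/mol; both barriers are in electronic energy in the gas phase.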